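Let us put the reactant on the board, `OC/[CH:3]=[CH:8]\[O:7][CH2:2][CH:1]=[CH2:9]`, and beside it the product, `OC[C@H:3]([CH2:9][CH:1]=[CH2:2])[CH:8]=[O:7]`. What sits where? O7 is an ether oxygen bonded to C8 on one side and to the methylene carbon C2 on the other. C8 is doubly bonded to C3, and C3 carries the hydroxymethyl group. On the allyl side, C2 is joined to C1, and C1 is doubly bonded to the terminal methylene C9. In the product C3 is a stereocentre bearing the hydroxymethyl group, the allyl chain through C9, and the aldehyde carbon C8.

Now we go through the bonds. C3-C9 forms. O7-C2 breaks. C8-O7 rises to a double bond, and so does C2-C1. C3-C8 drops to a single bond, and C1-C9 does likewise. The reacting atoms form a ring of six atoms at the transition state, and the calculation finds it as a chair.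

What do we still have to ask? Where on the path does the transition state lie? How high is the barrier? And do the new carbon-carbon bond and the breaking carbon-oxygen bond change together, or one after the other?

Two conventions, so that we all speak the same language. For what follows, by bond order is meant the Wiberg bond order in the IAO basis. And for the energies, the level is B3LYP-D3(BJ)/def2-SVP in the gas phase and the energies are given in electronic energy, unless something else is named; a barrier is counted from the minimum at the reactant end of the path.

We walk from the reactant end. The things to watch are the gap between the two carbon termini and the ether linkage on the allyl side. In the computed path, 25% into the stretch of the path in which the bonds change, the electronic energy at B3LYP-D3(BJ)/def2-SVP in the gas phase stands at 21.1 kcal/mol above the minimum at the reactant end of the path; C3-C9 is 2.57 Å long (bond order 0.14), O7-C2 is 1.79 Å long (0.61).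

Next we look for the top. Here the transition state comes at 38% of the stretch of the path in which the bonds change. The climb comes out as a 23.4 kcal/mol barrier in electronic energy above the minimum at the reactant end of the path at B3LYP-D3(BJ)/def2-SVP in the gas phase. On the same geometries, the second level gives a 29.5 kcal/mol barrier in electronic energy above the minimum at the reactant end of the path at ωB97M-V/def2-TZVP//B3LYP-D3(BJ)/def2-SVP in the gas phase.

Beyond the top we keep our eyes on the same two distances, on the product side of the path. There, 74% into the stretch of the path in which the bonds change, the electronic energy at B3LYP-D3(BJ)/def2-SVP in the gas phase stands at 9.8 kcal/mol above the minimum at the reactant end of the path; C3-C9 is 2.00 Å long (bond order 0.68), O7-C2 is 2.31 Å long (0.10).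

That leaves the question of sequence. How do we pin it down for each bond on its own? For the one that breaks, O7-C2 reaches half of its change at 35% of the stretch of the path in which the bonds change. For the one that forms, C3-C9 reaches half of its change at 57% of that stretch. As for the sequence itself, along the path C3-C9 lags behind O7-C2.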